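`N=[C:8]=[CH2:5].N#C[C:2](=O)[NH2:3]`

What has to be made, broken or changed among the bonds C5-C2, C8-N3, C2-N3 and C5-C8 in `N=[C:8]=[CH2:5].N#C[C:2](=O)[NH2:3]>>[H]/N=[C:8](/[CH2:5][C:2](=O)C#N)[NH2:3]`?

A carbon-carbon bond forms, a carbon-nitrogen bond forms, a carbon-nitrogen bond breaks and a carbon-carbon double bond becomes a single bond: this step and the other members of its class, steps that start from two molecules, taken from a public data set and computed anew, share this pattern of bonds. In the steps of one class the same bonds change and the same ones share an atom; the members have at most 10 non-hydrogen atoms.

What are the two molecules? One, `N=[C:8]=[CH2:5]`, is a chain of three heavy atoms: C5 is a methylene end with a double bond to C8, and C8 has a second double bond to a nitrogen that carries one hydrogen. The other, `N#C[C:2](=O)[NH2:3]`, is built around the carbonyl carbon C2, which bears the oxygen, a cyano group and an amino group. The nitrogen of that amino group is N3, and it carries two hydrogens.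

Which bonds change between them? C5-C2 forms, a new bond between the methylene end and the carbonyl carbon. The amino group changes its carbon: C8-N3 forms and C2-N3 breaks. C5-C8 drops to a single bond.

What do the reacting atoms make at the saddle point? There C5, C2, N3 and C8 form a ring of four atoms.

What is new in the product? In `[H]/N=[C:8](\[NH2:3])[CH2:5][C:2](=O)C#N` the methylene group C5 links C2 and C8. C8 now bears the amino group of N3, and C2 now bears C5 in its place.

In this class two molecules meet at the saddle point; level, geometries and harmonic frequencies: B3LYP-D3(BJ)/def2-SVP, gas phase; both barriers count from the separated molecules. Zero-point energy is what a molecule's vibrations keep at absolute zero; a barrier takes in its change from starting point to saddle point. This step's barrier goes from 40.4 kcal/mol in electronic energy to 41.5 kcal/mol with zero-point energy: by +1.1 kcal/mol. Over 210 counted steps of the class: a median correction of +1.1 kcal/mol, +0.3 kcal/mol to +1.9 kcal/mol for four in five; this step's correction lies inside that range. An estimate for a further step of the class: its electronic barrier and 1.1 kcal/mol on top, give or take 0.8 kcal/mol; at least four counted steps in five bear that out. Checked on this step itself: 41.5 kcal/mol from the rule, 41.5 kcal/mol from the calculation, a distance of 0.0 kcal/mol, inside the margin.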